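`C[C:5](=[CH:7]/N)/[C:3](O)=[CH:1]\C`

The bond to make is C7-C1; the bonds to rewrite are C3-C1, C3-C5 and C5-C7, all in `C[C:5](=[CH:7]/N)/[C:3](O)=[CH:1]\C>>C[C:5]1=[C:3](O)[C@@H:1](C)[C@@H:7]1N`. A class here gathers steps in which the same bonds change; in this step a carbon-carbon bond forms, a carbon-carbon single bond becomes a double bond and two carbon-carbon double bonds become single bonds; its fellow members are steps that start from one molecule, from a public data set, recomputed here. In the steps of one class the same bonds change and the same ones share an atom; the members have at most 10 non-hydrogen atoms. Note to self, start with the reactant: one open-chain, uncharged molecule, a conjugated diene running C1, C3, C5, C7, with double bonds at C3-C1 and C5-C7 and a single bond at C3-C5 between them. C1 is one end of the diene and bears a methyl group and a hydrogen. C3 carries a hydroxyl group, which gives an enol at C3-C1. C5 carries a methyl group. C7, the other end, bears an amino group and a hydrogen, which gives an enamine at C5-C7. Now the changes. C7-C1 forms, joining the two ends of the diene. C3-C1 drops to a single bond, C5-C7 drops to a single bond, and C3-C5 rises to a double bond. The product is a cyclobutene, with a new ring of four carbons closed by C7-C1. Its double bond carries the hydroxyl group and the methyl group, while C1 and C7 are now saturated stereocentres. The geometries come from B3LYP-D3(BJ)/def2-SVP; the barriers, electronic energies in the gas phase, count from the minimum at the reactant end of the path. The barrier of this step: 48.9 kcal/mol at B3LYP-D3(BJ)/def2-SVP; 52.1 kcal/mol at ωB97M-V/def2-TZVP; the move, +3.2 kcal/mol. Over 388 steps of the class, computed alike, that change has a median of +1.2 kcal/mol; its middle eight tenths run from -0.1 kcal/mol to +2.5 kcal/mol: this step lies over the upper end of that span. The class moves by +1.2 kcal/mol in the median, by less than its allowance; on a single step the median may help or not; for a next step of this class computed alike, add the class's median to its barrier at B3LYP-D3(BJ)/def2-SVP and allow 1.3 kcal/mol either way for the barrier at ωB97M-V/def2-TZVP: of the steps counted, eight of ten or more bear that out. With nothing added this step's barrier at B3LYP-D3(BJ)/def2-SVP lies 3.2 kcal/mol from the one at ωB97M-V/def2-TZVP; the class's median brings it to 50.1 kcal/mol, which is 2.0 kcal/mol off: outside the allowance. This step is one of the 388 steps counted.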